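Problem. Take the reaction `C[N:9](C)[CH:8](C)O.[NH:6]=[CH2:2]>>C[N:9](C)[CH2:2][NH:6][CH:8](C)O`. How high is the barrier, and what are the lengths of C2-N9, C8-N6 and C8-N9 at the transition state? The answer is wanted in the following convention. Bond orders (Wiberg, IAO basis) and IAO charges are ours, at B3LYP-D3(BJ)/def2-SVP on the geometries of the RGD1 data set. The saddle point and the energies are that set's own: electronic energies at B3LYP-D3/TZVP in the gas phase, each side as the set optimised it, each molecule on its own. The set assigned the saddle point to this reaction with a trained classifier, and it reports no path followed from it at a DFT level.

Solution. What has to be known to begin with is which bonds change, and the drawn structures tell that. In the reactant `C[CH:8](O)[N:9](C)C`, N9 carries two methyl groups and is bonded to C8, which bears a hydroxyl group and a methyl group. The second reactant, `[CH2:2]=[NH:6]`, holds only C2 and N6, joined by a double bond. In the product `C[CH:8](O)[NH:6][CH2:2][N:9](C)C`, C2-N9 forms, C8-N6 forms, C8-N9 breaks, and C2-N6 drops to a single bond. The reacting atoms C8, N9, C2 and N6 make a ring of four atoms at the transition state.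

How high would one place the barrier from the structures alone? The forecaster reasoned that a bent four-centre arrangement should cost energy, and that N9 would have to become partly quaternary with no solvent to help. It reasoned that the lone pair of the hydroxyl oxygen should support a positive C8, and that this should keep the barrier from being extreme. On geometry, the forecaster pictured C8-N9 as clearly stretched but partly intact. It expected the C8-N6 contact to be somewhat shorter than that, since N6 was thought to be grasping the positive centre.

What does the climb come to? The calculation gives a 65.1 kcal/mol barrier above the separate reactants. On this height, the blind forecast of 33.0 kcal/mol for the barrier came out 32.1 kcal/mol too low. The balance between the two sides is a reaction energy that comes to -19.2 kcal/mol. For the way back there is a reverse barrier above the product that comes to 84.3 kcal/mol.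

How are the ring atoms spaced? The optimised saddle point has lengths of 1.53 Å for C2-N9 and 2.58 Å for C8-N6 and 2.20 Å for C8-N9 at the transition state. The forecast of 2.05 Å for C8-N6 came out 0.53 Å too short. As for the breaking bond, the forecast of 2.10 Å for C8-N9 came out 0.10 Å too short, which counts as a hit. How far has each bond changed in bond order? In shares: C2-N9 has made 84% of its change in bond order, C8-N6 has made 27% of its change in bond order, and C8-N9 has made 65% of its change in bond order.

Answer: a barrier of 65.1 kcal/mol above the separate reactants at B3LYP-D3/TZVP; C2-N9 at 1.53 Å and C8-N6 at 2.58 Å and C8-N9 at 2.20 Å at the transition state.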